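Notes to self, the two reactions as drawn, 3-furyl member then tert-butyl member: `c1cc([C@@H:8]2[CH:9]=[CH:4][CH2:7][N:5]=[N:1]2)co1>>c1cc(/[CH:8]=[CH:9]\[CH:4]=[CH2:7])co1.[N:1]#[N:5]` and `CC(C)(C)[C@@H:8]1[CH:9]=[CH:4][CH2:7][N:5]=[N:1]1>>CC(C)(C)/[CH:8]=[CH:9]\[CH:4]=[CH2:7].[N:5]#[N:1]`. Taken from left to right as drawn, the one reaction is a retro-Diels-Alder loss of dinitrogen from a 3,6-dihydropyridazine to a diene and so is the other.

What stays the same in the 3-furyl member and the tert-butyl member: the reacting skeleton and its labels. Left-hand side, one molecule: a six-membered ring running C8, C9, C4, C7, N5, N1 and closing back on C8. N5 and N1 are joined by a double bond, C9 and C4 as well, and C7 is a methylene. Right-hand side, two molecules: dinitrogen, made of N1 and N5, and an open chain of four carbons, C8, C9, C4, C7, with C7 as its methylene end. Gone on the right: C8-N1 breaks and C7-N5 breaks, so the ring is gone. New on the right: C8-C9 rises to a double bond, C4-C7 rises to a double bond, N5-N1 rises to a triple bond, and C9-C4 drops to a single bond. The one change between the members is the group on C8: a 3-furyl group in the 3-furyl member, a tert-butyl group in the tert-butyl member. On the left it sits directly on C8, an atom whose bonds change, a ring carbon bonded to N1 and C9. On the right it sits on that same atom, now the chain end double-bonded to C9.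

A reaction energy is, for both members, the difference between the separate, relaxed molecules of the two sides, left-hand side subtracted from right-hand side; the same structures, those optimised in the gas phase, are used in both media; the reaction energies compared are electronic ones, from the single level B3LYP-D3(BJ)/def2-SVP; lower means further towards the negative; at 1.0 kcal/mol or less apart, two reaction energies are too close to call. For the reaction energy in the gas phase the calculation returns -36.5 kcal/mol for the 3-furyl member and -28.9 kcal/mol for the tert-butyl member; the 3-furyl member's reaction energy is the lower of the two, by 7.6 kcal/mol. Taken in a conductor-like polarizable continuum model of toluene, the reaction energy is -35.1 kcal/mol in the 3-furyl member's case and -27.2 kcal/mol in the tert-butyl member's; the difference comes to 7.9 kcal/mol, and the lower value belongs to the 3-furyl member. The tert-butyl member's reaction energy less the 3-furyl member's equals the energy of an exchange on paper, in which the tert-butyl member's reaction runs forwards and the 3-furyl member's backwards. On going from the gas phase to the conductor-like model of toluene the reaction energy of the 3-furyl member shifts by +1.4 kcal/mol, the one of the tert-butyl member by +1.7 kcal/mol: the difference goes from +7.6 kcal/mol to +7.9 kcal/mol, a change of 0.3 kcal/mol. In this class, where 315 pairs of 253 reactions are counted, by size, reaction energies shift by 1.7 kcal/mol in the median and differences change by 0.2 kcal/mol; eight in ten differences change by no more than 0.4 kcal/mol; for the 240 pairs that can be ranked in the gas phase, the ranking in the conductor-like model of toluene is the same in 233, reversed in none and too close to call in 7; that count includes this pair. If the pair is a new one of this class, estimate the difference in the conductor-like model of toluene by the one in the gas phase; eight times out of ten the two lie within 0.4 kcal/mol; the lower member stays the lower in 233 of 240 pairs that can be ranked; single reaction energies are shifted at least twice as much, 1.7 kcal/mol against 0.2 kcal/mol in the median; the accuracy of the continuum model is not what these counts test. This pair's own difference changes by 0.3 kcal/mol between the two settings, within the rule's 0.4 kcal/mol; and the 3-furyl member keeps the lower reaction energy from the gas phase to the conductor-like model of toluene.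

How often such an estimate holds was counted on some computed cases of the class; for further cases it may hold less often.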